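A: How far must one ring bond stretch before this step reaches its top: `C[C@H:9]1[CH2:2][C:5](C(F)F)=[N:1]1>>C/[CH:9]=[N:1]/[C:5](C(F)F)=[CH2:2]`?

B: Name the step as drawn, then take me through the drawing.

A: As drawn, from left to right, this step is a four-electron ring opening of a 1-azetine.

B: Which bonds have to change?

A: The drawn ring has four atoms. C2-C9 breaks. C2-C5 rises to a double bond and N1-C9 rises to a double bond, while C5-N1 drops to a single bond.

B: What sits on the reacting atoms?

A: C9 bears a methyl group and C5 bears a difluoromethyl group. C2 is a methylene carbon, and N1 bears no group.

B: Four bonds change, yet one alone breaks. What stays open?

A: How far the breaking bond has gone at the saddle point, how far the three others have moved with it, whether any stop lies along the way, and how high the top stands.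

B: Begin with the breaking bond. How long is it?

A: The optimised structures have C2-C9 measuring 1.56 Å at the reactant end of the path and then C2-C9 measuring 2.12 Å at the transition state.

B: How far has that bond come in electronic terms?

A: Bond orders are Wiberg bond orders in the IAO basis and charges are IAO charges, at B3LYP-D3(BJ)/def2-SVP. For the breaking bond, C2-C9 has made 44% of its change in bond order at the transition state.

B: And the three others?

A: The saddle point shows C2-C5 with a bond order of 1.32, N1-C9 with a bond order of 1.31 and C5-N1 with a bond order of 1.55.

B: Does either carbon of the breaking bond pick up charge on the way there?

A: One end has a charge of -0.30 e on C2 at the reactant end of the path and then a charge of -0.35 e on C2 at the transition state. The other end has a charge of 0.03 e on C9 at the reactant end of the path and then a charge of 0.07 e on C9 at the transition state.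

B: Where between the two ends does the saddle point lie, and is there a stop on the way?

A: The transition state is central, and the path runs in one stage.

B: How high is the top?

A: What follows is electronic energy at PBE0-D3(BJ)/def2-TZVP on geometries from B3LYP-D3(BJ)/def2-SVP in the gas phase wherever nothing else is named, with each barrier counted from the minimum at the reactant end of the path. The calculation assigns this step a barrier of 33.7 kcal/mol in electronic energy above the minimum at the reactant end of the path at PBE0-D3(BJ)/def2-TZVP//B3LYP-D3(BJ)/def2-SVP in the gas phase.

B: Does a continuum medium move that height?

A: Going from the gas phase to the SMD (solvation model based on density) continuum model of acetonitrile at B3LYP-D3(BJ)/def2-SVP, in electronic energy, moves the barrier, counted from the reactant at its lowest located minimum, by 0.4 kcal/mol, which counts as about the same.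

B: And where does the step end?

A: The two ends of the path differ by a -4.0 kcal/mol reaction energy in electronic energy between the minima at the two ends of the path at PBE0-D3(BJ)/def2-TZVP//B3LYP-D3(BJ)/def2-SVP in the gas phase.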